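The structure is `C[C@@H](O)[C@H]1C(=O)N2C(C(=O)O)=C(S[C@@H]3C[NH:3][C@H:6]([C:5](=[O:4])[N:7]4[CH2:1]/C(=N\O)C[CH2:8]4)C3)[C@H](C)[C@H]12`. The drawing opens at a hydroxyethyl group on the four-membered lactam ring, which shares a carbon-nitrogen edge with a five-membered ring carrying a carboxylic acid, a methyl group and a sulfur atom. That sulfur links the bicyclic core to a second five-membered ring, a pyrrolidine whose nitrogen N3 bears the hydrogen H3. Next to N3 stands C6, and C6 holds the carbonyl carbon C5 with its oxygen O4. C5 is bonded to N7, the nitrogen of a third five-membered ring, in which the methylene C1 joins N7 to a carbon bearing an oxime, while the methylene C8 reaches that carbon through one further methylene. The moving part is the C5-N7 bond, the link between the carbonyl and the oxime-bearing ring. What happens here is a rotation around the carbon-nitrogen bond of a tertiary amide. The side of O4 is held by C8 in the first minimum and by C1 in the second minimum. Both energies and geometries were computed with OrbMol v2, which is a neural network potential.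

The forecaster read the axis as a pyrrolidine-type tertiary amide on the alpha carbon of a proline-like ring, and reasoned that turning it would break the donation of the nitrogen lone pair into the carbonyl, a donation that five-membered ring amides hold well. Three things seemed to pull the barrier down a little: the gas phase offered no stabilisation of the polar planar form, the electron-poor oxime carbon beside C1 made N7 a weaker donor, and the crowded alpha carbon destabilised the starting form. The contact of H3 on N3 with O4 was judged to survive the turn in both rotamers, and perhaps to strengthen at the saddle point, where N7 would pyramidalise and, the forecaster mistakenly supposed, O4 would become a better acceptor; twisting an amide in fact makes its oxygen a poorer hydrogen-bond acceptor. On these grounds the forecaster committed to a barrier somewhat below that of an unencumbered ring amide. The two rotamers, it was argued, differed only in which ring methylene faced O4 and which faced the substituted C6. The hydrogens of C1 seemed more acidic, and placing C1 near O4 promised a slight attraction with the plain C8 beside C6, which made the end form marginally lower. At the transition state the axis was expected to lose its double-bond character and stretch, with N7 pyramidal.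

The scale is gas-phase electronic energy, from the starting minimum, if nothing else is said. The turn about C5-N7 crosses a saddle point 13.6 kcal/mol above the start in electronic energy and carries 14.0 kcal/mol as the free energy of activation at 298 K (Grimme's treatment of low modes). A single starting conformer lies behind the barrier. The forecast of 16.5 kcal/mol for the barrier in electronic energy proved 2.9 kcal/mol too high. Counted from the start, the final form is 3.8 kcal/mol higher in electronic energy, and the free energy of the step at 298 K comes to 4.3 kcal/mol. The guess for end minus start in electronic energy, -0.3 kcal/mol, came out 4.1 kcal/mol too low. The second minimum lies behind a return barrier of 9.8 kcal/mol in electronic energy. The potential mimics ωB97M-V in def2-TZVPD. In the first minimum C5-N7 is 1.35 Å, at the saddle point 1.44 Å, in the second minimum 1.36 Å. The forecast of 1.44 Å for the axis at the saddle point met the computed value. At the transition state the total of the bond angles around N7 comes to about 330°; it is 360° in the first minimum and 358° in the second minimum. In the first minimum C5-O4 is 1.22 Å, at the transition state 1.20 Å, in the second minimum 1.22 Å. In the first minimum C5-C6 is 1.53 Å, at the transition state 1.52 Å, in the second minimum 1.52 Å. In the first minimum the dihedral angle O4-C5-N7-C8 is about 0°, at the transition state 62°, in the second minimum about 165°. The dihedral angle O4-C5-N7-C1 is about -175° in the first minimum, -59° at the saddle and about 0° in the second minimum. At the saddle point both groups on N7 lean toward O4, one on each face of the carbonyl plane. The distance H3···N7 is 3.1 Å in the first minimum, 2.2 Å in the transition state and 2.7 Å in the second minimum. The group joined through C6-C5 turns as well: the torsion N3-C6-C5-O4 reads 153° at the saddle, against about -110° in the first minimum and about 120° in the second minimum. Just one of the two ways over the top was followed.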